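`[H]/N=[CH:8]\[C:3](=[O:9])/[CH:4]=N/[H]`

Read the drawing from the middle outward: a ketone carbonyl, C3 double-bonded to O9, has on each side a carbon bearing one hydrogen and a double bond to an imine nitrogen, and each of those nitrogens carries its own hydrogen: `[H]/N=[CH:8]\[C:3](=[O:9])/[CH:4]=N/[H]>>[O+:9]#[C-:3].[H]/N=[CH:8]\[CH:4]=N\[H]`. The class of this step gathers steps that start from one molecule, drawn from two public data sets and recomputed alike, in each of which, as here, a carbon-carbon bond forms, two carbon-carbon bonds break and a carbon-oxygen double bond becomes a triple bond. Of a structure only the changing bonds, and which of them have an atom in common, decide on membership; 10 non-hydrogen atoms is the largest member's size.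

The starting molecule is a chain of three carbons with the carbonyl carbon C3 in the middle. C4 and C8 are the two imine carbons at its ends, each held to C3 by a single bond, and they have no bond to each other. In this step C3-C4 breaks, C3-C8 breaks and C4-C8 forms, and one molecule becomes two. At the saddle point C3, C4 and C8 form a three-membered ring, and O9 lies outside it. One product is carbon monoxide, `[C-:3]#[O+:9]`: C3-O9 is now drawn as a triple bond, with a formal negative charge on C3 and a formal positive charge on O9. The other product is the diimine `[H]/N=[CH:8]\[CH:4]=N\[H]`, whose new bond is C4-C8, so that each of these two carbons now has the other as its carbon neighbour.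

Gas phase, electronic energies, barriers from the minimum at the reactant end of the path; the geometries come from B3LYP-D3(BJ)/def2-SVP. 77.6 kcal/mol at B3LYP-D3(BJ)/def2-SVP, 75.3 kcal/mol at ωB97M-V/def2-TZVP: this step's barrier moves by -2.3 kcal/mol between the two. That move has a median of +1.0 kcal/mol in its class (37 steps computed alike) and runs from -2.5 kcal/mol to +5.0 kcal/mol in eight of ten: this step lies inside that span. The class moves by +1.0 kcal/mol in the median, by less than its allowance; on a single step the median may help or not; the barrier at ωB97M-V/def2-TZVP of a next step computed alike is estimated by its barrier at B3LYP-D3(BJ)/def2-SVP with the class's median added, give or take 4.0 kcal/mol: of the steps counted, eight of ten or more bear that out. This step's own barriers, 77.6 kcal/mol at B3LYP-D3(BJ)/def2-SVP and 75.3 kcal/mol at ωB97M-V/def2-TZVP, differ by 2.3 kcal/mol; with the median added the sum reads 78.6 kcal/mol and misses by 3.3 kcal/mol: within the allowance; here the barrier at B3LYP-D3(BJ)/def2-SVP taken as it is lies nearer than the sum. The 37 steps counted include this step.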